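`Cc1cc(-c2ccoc2)c[n:6]c1.C[C:1](=[O:7])[O:5][OH:9]`

How does the oxygen atom get from the peracid to the pyridine nitrogen, and how high is the barrier?

Let us start with what the drawing gives us. N6 is the ring nitrogen of the pyridine, and both ring carbons next to it bear only hydrogen. The methyl group and the furan ring stand one carbon further along, on opposite sides of N6. In the peracid, O9 carries H9 and is bonded to O5. O5 is bonded to C1, and C1 also carries the carbonyl oxygen O7 and a methyl group.

The reaction as drawn is `Cc1cc(-c2ccoc2)c[n:6]c1.C[C:1](=[O:7])[O:5][OH:9]>>Cc1cc(-c2ccoc2)c[n+:6]([O-:9])c1.C[C:1]([OH:7])=[O:5]`.

The step drawn here, read from left to right, is an oxidation of a pyridine at nitrogen to its N-oxide by a peracid.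

Two bonds form, N6-O9 and H9-O7, and two break, O9-H9 and O9-O5.

From the structures one would expect the lone pair on N6 to attack O9 along the line of O9-O5. The forecaster reasoned that this lone pair would stabilise the electron deficiency developing at O9, so the barrier should stay below that of cleaving the oxygen-oxygen bond alone. It expected O9-O5 and N6-O9 to change first and the proton to shift from O9 to O7 only afterwards. The transition state should be central, with O9-O5 stretched and H9 still bound to O9. The forecaster reasoned that the proton would move beyond the transition state, so the descent should show a second phase and the path would run in two stages.

Now for the calculation. What follows is electronic energy at B3LYP-D3(BJ)/def2-SVP in the gas phase, with each barrier counted from the complex of the two partners, wherever nothing else is named. Charges are IAO charges and bond orders are Wiberg bond orders in the IAO basis.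

Look at O9 and its bonds to N6 and O5: 25% into the stretch of the path in which the bonds change, the electronic energy at B3LYP-D3(BJ)/def2-SVP in the gas phase stands at 24.8 kcal/mol above the complex of the two partners; N6-O9 is 1.97 Å long (bond order 0.30), H9-O7 is 1.66 Å long (0.13), O9-H9 is 1.00 Å long (0.72), O9-O5 is 1.72 Å long (0.64).

Where does the transition state lie? The transition state is reached at 44% of the stretch of the path in which the bonds change. The blind forecast that the transition state would be central does not hold: the four forming and breaking bonds have made 29% of their change in bond order at the transition state, on average: by that measure (under 40% early, over 60% late) it is early; where it lies on the way, in per cent of the stretch, is another measure.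

And how high is it? The calculation gives a barrier of 31.6 kcal/mol above the complex of the two partners, in electronic energy at ωB97M-V/def2-TZVP//B3LYP-D3(BJ)/def2-SVP in the gas phase. The path's own profile has a barrier of 26.7 kcal/mol above the complex of the two partners, in electronic energy at B3LYP-D3(BJ)/def2-SVP in the gas phase. The blind forecast of 17.0 kcal/mol for the barrier in electronic energy above the complex of the two partners at B3LYP-D3(BJ)/def2-SVP in the gas phase proved 9.7 kcal/mol too low.

Now look at H9 and its bonds to O9 and O7: 73% into the stretch of the path in which the bonds change, the electronic energy at B3LYP-D3(BJ)/def2-SVP in the gas phase stands at 19.1 kcal/mol above the complex of the two partners; N6-O9 is 1.56 Å long (bond order 0.85), H9-O7 is 1.49 Å long (0.27), O9-H9 is 1.09 Å long (0.59), O9-O5 is 2.14 Å long (0.14).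

The point at 73% of that stretch is not the path's end: its energy stands 51.2 kcal/mol above the minimum at the product end of the path. The whole step has a reaction energy that comes to -32.1 kcal/mol between the minima at the two ends of the path, in electronic energy at B3LYP-D3(BJ)/def2-SVP in the gas phase.

Do the bonds change together or one after the other? The blind forecast that O9-O5 would change before O9-H9 along the path holds: along the path O9-H9 lags behind O9-O5. In the computed path, O9-O5 has made half of its change by 41% of the stretch of the path in which the bonds change, and O9-H9 has made half of its change by 88% of that stretch.

As for the shape of the whole path, the blind forecast that the path would run in two stages does not hold: the path has a single stage.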